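`Fc1ccccc1[C:7]#[N+:8][CH2-:3].Fc1cc(F)cc([C:5]#[N:2])c1`

Two bonds to make, C7-C5 and C3-N2, and no pair of atoms comes apart completely: `Fc1ccccc1[C:7]#[N+:8][CH2-:3].Fc1cc(F)cc([C:5]#[N:2])c1>>Fc1cc(F)cc([C:5]2=[N:2][CH2:3][N:8]=[C:7]2c2ccccc2F)c1`.

As drawn, from left to right, this step is a 1,3-dipolar cycloaddition of a nitrile ylide to a cyano group.

Left side, first molecule: the ylide, built on a chain of three heavy atoms, C7, N8 and C3. C7 is triple-bonded to N8 and carries an ortho-fluorophenyl ring. N8 has the formal plus charge. C3 is a methylene end with the formal minus charge.

Left side, second molecule: the nitrile, a benzene ring with a fluorine at each of the two meta positions relative to the cyano group. C5 is the cyano carbon, attached to that ring, and N2 is the cyano nitrogen, which is bonded to nothing else. Neither atom has a formal charge.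

Right side: one neutral molecule, with no formal charges anywhere. C7-C5 links the ylide carbon that bears the aryl ring to the cyano carbon. C3-N2 links the methylene end to the cyano nitrogen. These two new bonds close a five-membered ring of C5, N2, C3, N8 and C7, with two nitrogens in it. C5-N2 is a triple bond on the left and a double bond on the right. The ylide's carbon-nitrogen triple bond is also drawn double on the right. The ring's two carbon-nitrogen double bonds stand on either side of C7-C5, and each carbon of that new bond carries one aryl ring.

For both reaction energies the reactant side's energy is taken off the product side's: a difference between the separate, relaxed molecules of the two sides; the class is one in which two molecules become one; everything here is at B3LYP-D3(BJ)/def2-SVP in the gas phase, the geometries and harmonic frequencies too; free energies are for ideal gases at 298.15 K, each species at 1 atm; the entropy term of a correction is minus that temperature times the change of entropy, so a loss of entropy gives it a plus sign.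

The correction of this step is +19.3 kcal/mol: its reaction energy is -63.2 kcal/mol in electronic energy and -43.9 kcal/mol in free energy.

+15.7 kcal/mol is the entropy term by itself: two freely moving molecules have become one, which trades translation and rotation for vibration; beside the entropy term stands +3.6 kcal/mol of zero-point energy and thermal enthalpy.

For the 30,148 computed steps of whatever class in which two molecules become one, the largest with 28 non-hydrogen atoms, the corrections have their median at +18.1 kcal/mol; +16.0 kcal/mol to +19.8 kcal/mol holds four in five; so the rule by the count of molecules reads, for a step of no known class: its electronic reaction energy plus 18.1 kcal/mol, with 2.1 kcal/mol as the margin. That margin comes from the classes counted, most of them cycloadditions, and does not hold for every class: many steps that join two molecules add only about 15 kcal/mol.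

For the 54 steps counted in this class alone the correction has a median of +18.9 kcal/mol and spans +18.4 kcal/mol to +19.9 kcal/mol in four cases of five; this step lies inside that range.

The reaction energy in free energy of a further step of this class is estimated as its electronic reaction energy plus 18.9 kcal/mol, the margin being 1.0 kcal/mol (how far that range reaches from its median: at least four in five of the counted steps stay within that margin); the two margins come from how far the corrections scatter; the error of the level itself is in neither.

For this step the count of molecules alone leads to -45.1 kcal/mol, the calculation to -43.9 kcal/mol: a gap of 1.2 kcal/mol, inside the count's margin of 2.1 kcal/mol.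

The class's rule, worked likewise: -63.2 kcal/mol plus 18.9 kcal/mol gives -44.3 kcal/mol, and that lies 0.4 kcal/mol from the computed -43.9 kcal/mol, inside the class's margin of 1.0 kcal/mol; the nearer estimate is the class's.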